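On seeing the reaction `[C@H]1(COc2ccccc2-c2c(c3ccc(cc3n2C1)C(=O)O)C1CCCCC1)[N:1]1CCN(CC1)C.O=C(NC)[CH2:8][Cl:2]>>C1CCCCC1c1c2n(C[C@@H](COc3c-2cccc3)[N+:1]2(CCN(CC2)C)[CH2:8]C(NC)=O)c2c1ccc(c2)C(=O)O.[Cl-:2]` the forecaster thought that two neutral partners would have to give an ion pair. What happens here is a substitution of halide by a tertiary amine. The forecaster reasoned that only the mutual attraction of the ions and internal polarisation would stabilise the developing charges. Several features were expected to ease the step. The amide carbonyl next to C8 should activate that carbon. The amide hydrogen on nitrogen might lean toward the departing chloride and stabilise it. The large substrate should help to absorb the charge, and N1 was thought to be a good donor. Against this, the forecaster argued that N1 would be hard to reach. It expected the piperazine ring and the secondary carbon on N1 to make the approach to C8 costly. The forecaster judged that the two partners would bind each other in the reactant, which should raise the barrier counted from there. The forecaster concluded that these effects would balance into one estimate of the barrier. The forecaster argued that the need to separate charge would stretch C8-Cl2 beyond its normal length. It reasoned that the difficult approach at N1 should keep the forming N1-C8 bond long.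

OrbMol v2 (a neural network potential) produced both energies and geometries. Throughout, the scale is gas-phase electronic energy, from the partners' complex, unless noted. The step carries a barrier that comes to 31.5 kcal/mol. The blind forecast of 24.0 kcal/mol for the barrier proved 7.5 kcal/mol too low. The path started from one initial conformer.

Next comes the structure of the saddle point. For its bonds and partners, charges and Wiberg bond orders were taken from GFN2-xTB. The substrate has given up charge at the saddle point, and the chloroacetamide has taken up charge at the saddle point. The optimised geometry has an angle N1-C8-Cl2 of 170° at the saddle point. The two changing bonds show an N1-C8 bond order of 0.39 in the transition state and a C8-Cl2 bond order of 0.46.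

Now the lengths. The bond to chlorine appears with C8-Cl2 at 1.79 Å at the path's reactant end and with a C8-Cl2 distance of 2.36 Å at the saddle point. The guess of 2.33 Å for C8-Cl2 proved 0.03 Å too short. The new bond comes out as N1-C8 at 1.51 Å at the product end and as N1-C8 at 2.01 Å at the saddle. The forecast of 2.02 Å for N1-C8 lay 0.01 Å too long. The potential was trained to match ωB97M-V in def2-TZVPD.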